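The bonds that have to change are read from the drawn reaction, `C[C:6]1=[C:8](C)[C@@H:4](C(F)F)[C:3]1=O>>C[C:6](/[C:8](C)=[CH:4]\C(F)F)=[C:3]=O`. C3-C4 breaks. C3-C6 rises to a double bond, and C8-C4 rises to a double bond as well. C6-C8 drops to a single bond. Nothing new forms between atoms that were apart: all four bonds belong to the ring of the left-hand structure.

As drawn, from left to right, this step is an electrocyclic ring opening of a cyclobutenone to a vinylketene.

The reactant is a four-membered ring with a ketone carbon, two alkene carbons and one saturated carbon. C3 holds the oxygen, C6 and C8 each hold a methyl group, and C4 holds a hydrogen and the difluoromethyl group. In the product, C3 is double-bonded to C6 and to the oxygen, C8 is double-bonded to C4, and the ring is gone.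

That much the structures tell. What they leave open is a height: how far above the reactant does the saddle point between these two structures stand? Unless something else is named, an energy here is an electronic energy at ωB97M-V/def2-TZVP on geometries from B3LYP-D3(BJ)/def2-SVP in the gas phase, and a barrier is counted from the reactant at its lowest located minimum. For this step the calculation finds a barrier of 32.4 kcal/mol in electronic energy above the reactant at its lowest located minimum at ωB97M-V/def2-TZVP//B3LYP-D3(BJ)/def2-SVP in the gas phase.

From where can that count be made? The left side of the reaction is a single molecule, so two separated partners play no part here. The path of the step has a minimum at its reactant end, and that point is a starting point of its own. The second count comes to a barrier of 32.4 kcal/mol in electronic energy above the minimum at the reactant end of the path at ωB97M-V/def2-TZVP//B3LYP-D3(BJ)/def2-SVP in the gas phase.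

What becomes of the number when the geometries stay and the energy is taken at other levels? With the saddle point and the minima on both sides kept as optimised at B3LYP-D3(BJ)/def2-SVP, the barrier in electronic energy above the reactant at its lowest located minimum in the gas phase comes to 29.9 kcal/mol at B3LYP-D3(BJ)/def2-SVP, 30.1 kcal/mol at B3LYP-D3(BJ)/6-31G(d), 27.8 kcal/mol at B3LYP-D3(BJ)/def2-TZVP, 32.0 kcal/mol at M06-2X/def2-TZVP and 32.4 kcal/mol at ωB97M-V/def2-TZVP.

How does each of these stand beside the level that supplied the geometries? Three comparisons answer this, one at a time. To begin, set against B3LYP-D3(BJ)/def2-SVP, B3LYP-D3(BJ)/6-31G(d)//B3LYP-D3(BJ)/def2-SVP moves the barrier, counted from the reactant at its lowest located minimum, by 0.2 kcal/mol, which counts as about the same, both in electronic energy in the gas phase. Next, set against B3LYP-D3(BJ)/def2-SVP, B3LYP-D3(BJ)/def2-TZVP//B3LYP-D3(BJ)/def2-SVP lowers the barrier, counted from the reactant at its lowest located minimum, by 2.1 kcal/mol, both in electronic energy in the gas phase. Finally, set against B3LYP-D3(BJ)/def2-SVP, M06-2X/def2-TZVP//B3LYP-D3(BJ)/def2-SVP raises the barrier, counted from the reactant at its lowest located minimum, by 2.1 kcal/mol, both in electronic energy in the gas phase.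

Where does the step lead? The right side of the reaction holds one open-chain molecule with the ketene carbon C3 near its end. The step has a 9.5 kcal/mol reaction energy in electronic energy between the minima at the two ends of the path at B3LYP-D3(BJ)/def2-SVP in the gas phase. The same step carries a 10.4 kcal/mol reaction energy in electronic energy between the minima at the two ends of the path at ωB97M-V/def2-TZVP//B3LYP-D3(BJ)/def2-SVP in the gas phase.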